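Student: In this ring opening, whose charge turns most toward negative on the way to the transition state: that of a ring methylene carbon, or that of the methyl carbon of the methoxy group?

Tutor: `C[C@@H]1C[CH2:6][C@@H:3]1[O:2][CH3:9]>>C[C@H](C[CH3:6])[CH:3]=[O+:2][CH2-:9]` The reactant as drawn is a four-membered carbon ring with a methyl group and a methoxy group on neighbouring ring carbons. The product as drawn is an open chain with a formal positive charge on oxygen and a formal negative charge on a terminal methylene carbon. C6-H9 forms, while C9-H9 and C3-C6 break.

Reactant end of the path, transition state, product end: in that order, the named atoms' IAO charges, at B3LYP-D3(BJ)/def2-SVP, in e: C9 -0.17, -0.28, -0.27; H9 0.11, 0.13, 0.13; C6 -0.27, -0.41, -0.38; C3 0.10, 0.11, -0.06; O2 -0.38, -0.20, -0.09. C6 is the ring methylene carbon next to the oxygen-bearing ring carbon, and C9 is the methyl carbon of the methoxy group; the two largest shifts toward negative charge among the named atoms on the way to the transition state are C6's and C9's: 0.14 e and 0.11 e. O2 is the ether oxygen, bonded to the ring on one side and to the methyl group on the other, and among the named atoms O2 has become more positive by 0.18 e on the way to the transition state, more than any other. Summed without regard to sign, the charge on the named atoms is larger at the transition state than at either end of the path.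

Again reactant end, transition state, product end of the path: the Wiberg orders (IAO basis, at B3LYP-D3(BJ)/def2-SVP) of the bonds that change: C6-H9 0.00, 0.55, 0.96; C9-H9 0.95, 0.41, 0.00; C3-C6 0.98, 0.32, 0.00; O2-C3 0.97, 1.30, 1.30. The synchronicity at the transition state is 0.94: it is counted only over the bonds that form or break (C6-H9, C9-H9 and C3-C6), not over those that only change their order, and 1 would mean that all of them have gone through the same share of their change in bond order. C6 is the atom at which the new bond to hydrogen and the ring bond C3-C6 both end. Reactant end of the path, transition state, product end: in that order, the sum of the Wiberg orders of the changing bonds that end at one atom: C6 (C6-H9 and C3-C6): 0.98, 0.87, 0.96, the transition state's neither the lowest nor the highest of the three by as much as 0.10. For the hydrogen H9 to pass from the methoxy group to the ring methylene carbon, the calculation gives an 86.5 kcal/mol barrier in electronic energy above the minimum at the reactant end of the path at ωB97M-V/def2-TZVP//B3LYP-D3(BJ)/def2-SVP in the gas phase.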